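Shown `COC[C@H:3](C)[OH:8].COC[N:5]=[CH2:4]>>COC[C:3](C)=[O:8].COC[NH:5][CH3:4]`, the forecaster thought of one cyclic passage in which both hydrogens cross at once. The step drawn here, read from left to right, is an uncatalysed transfer of two hydrogens from an alcohol to an imine. Partner A is `COC[C@H:3](C)[OH:8]`, which bears H3, H8, C3 and O8, and partner B is `[CH2:4]=[N:5]COC`, which bears C4 and N5.

In partner A, C3 carries H3, the hydroxyl group, a methyl group and a methoxymethyl group. In partner B, C4 is a methylene end joined by a double bond to N5, and N5 carries the other methoxymethyl group. The drawing asks for two bonds to break, H3-C3 and O8-H8, and for two to form, H3-C4 and H8-N5. C3-O8 rises to a double bond, and C4-N5 drops to a single bond. Partner A ends as the ketone `COCC(C)=O`, and partner B ends as the amine `CNCOC`.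

The forecaster reasoned that H3 should travel as a hydride from C3 to C4 while H8 goes as a proton from O8 to N5. The forecaster argued that two neutral molecules would have to be brought into a tight cyclic arrangement, and that the free energy should pay for their lost freedom of motion. It expected the ether oxygen near C3 to raise the barrier a little by withdrawing electrons. It expected the two effects of the methoxymethyl group on N5 to cancel, with C4 a better hydride acceptor and N5 a poorer proton acceptor. From all this the forecaster inferred a single figure for the barrier in free energy. The forecaster judged that reducing the imine should release somewhat more than oxidising the alcohol consumes. With so balanced a drive, the transition state should lie near the midpoint. The forecaster pictured H3 almost midway between C3 and C4, with H3-C3 slightly the tighter of the two. It concluded that the transition state should be central.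

The optimised saddle point has a single imaginary frequency of 1274i cm-1. Along the path the bonds change in one stage.

The energies come next. The setting, unless another is named: free energy (harmonic, 1 M), ωB97M-V/def2-TZVP//B3LYP-D3(BJ)/def2-SVP, the gas phase, with a barrier measured from the separated molecules. At the saddle point the energy splits into what each molecule pays for its new shape and what the two get back from each other: the 50.5 kcal/mol of electronic energy to distort partner A, the 12.0 kcal/mol of electronic energy to distort partner B and the electronic interaction energy of -44.8 kcal/mol between them add up to the barrier of 17.7 kcal/mol in electronic energy above the separated molecules at B3LYP-D3(BJ)/def2-SVP in the gas phase. Over the whole step the calculation finds a -12.2 kcal/mol reaction energy between the separate, relaxed molecules of the two sides, in free energy (harmonic, 1 M) at ωB97M-V/def2-TZVP//B3LYP-D3(BJ)/def2-SVP in the gas phase. The climb in free energy comes out as a 37.5 kcal/mol barrier above the separated molecules, in free energy (harmonic, 1 M) at ωB97M-V/def2-TZVP//B3LYP-D3(BJ)/def2-SVP in the gas phase. The blind forecast of 39.0 kcal/mol for the barrier in free energy (harmonic, 1 M) above the separated molecules at ωB97M-V/def2-TZVP//B3LYP-D3(BJ)/def2-SVP in the gas phase was 1.5 kcal/mol too high, which counts as a hit.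

Now to the bonds themselves. By bond order is meant the Wiberg bond order in the IAO basis, by charge the IAO charge, at B3LYP-D3(BJ)/def2-SVP.

On the side of C3, the path starts with an H3-C3 distance of 1.11 Å at the reactant end of the path and then reaches an H3-C3 distance of 1.25 Å at the transition state. The forecast of 1.33 Å for H3-C3 was 0.08 Å too long, which counts as a hit.

The receiving carbon C4 ends with an H3-C4 distance of 1.11 Å at the product end of the path, and the saddle point has an H3-C4 distance of 1.52 Å at the transition state. The forecast of 1.38 Å for H3-C4 was 0.14 Å too short.

The second hydrogen moves between oxygen and nitrogen. Here the path runs from an O8-H8 distance of 0.98 Å at the reactant end of the path to an O8-H8 distance of 1.29 Å at the transition state. Over on N5, the saddle point has an H8-N5 distance of 1.20 Å, and the product end has an H8-N5 distance of 1.02 Å at the product end of the path.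

In the motion across the saddle point, O8-H8 makes up 43% of the stretching of the four forming and breaking bonds in the imaginary mode, and H8-N5 makes up 31% of the stretching of the four forming and breaking bonds in the imaginary mode. On the carbon side, H3-C3 makes up 12% of the stretching of the four forming and breaking bonds in the imaginary mode, and H3-C4 makes up 14% of the stretching of the four forming and breaking bonds in the imaginary mode.

Bond orders give these four bonds another reading. The bond order of H3-C3 at the transition state, 0.59, is larger than that of O8-H8, 0.36, and the bond order of H3-C4 at the transition state, 0.32, is smaller than that of H8-N5, 0.53. The two links between heavy atoms show a C3-O8 bond order of 1.22 at the transition state and a C4-N5 bond order of 1.47.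

How far along is each bond? H3-C3 has made 36% of its change in bond order, and H3-C4 has made 34% of its change in bond order. O8-H8 has made 54% of its change in bond order, and H8-N5 has made 54% of its change in bond order. The four forming and breaking bonds have made 45% of their change in bond order on average, with a synchronicity of 0.86 at the transition state. The blind forecast that the transition state would be central holds: this is a central transition state.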